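`c1cc[c:1]([N+:9]#[C-:7])c(-c2ccoc2)c1>>c1cc[c:1]([C:7]#[N:9])c(-c2ccoc2)c1`

`c1ccc(-c2cccc[c:1]2[N+:9]#[C-:7])cc1>>c1ccc(-c2cccc[c:1]2[C:7]#[N:9])cc1`

Each of the two reactions drawn here, read from left to right, is a rearrangement of an isocyanide to a nitrile.

Common to both reactions is the reacting unit: a benzene ring whose carbon C1 carries an isocyanide group, attached through N9, with N9 triply bonded to the terminal carbon C7. As drawn, N9 bears a formal positive charge and C7 a formal negative charge. In both the 3-furyl member and the phenyl member, the bond C1-C7 forms and the bond C1-N9 breaks in the same step. The two atoms of the group stay triply bonded to each other on both sides of the arrow, and the attachment to the ring passes from N9 to C7. The one group that differs stands on the ring carbon next to C1, a carbon whose own bonds are the same on both sides of the arrow. In the 3-furyl member this group is a five-membered ring of four carbons and one oxygen, joined through a carbon separated from the oxygen by one further carbon. In the phenyl member it is a six-membered ring of carbon atoms. Neither group contains a labelled atom. The products are the matching nitriles: C1 carries a cyano group through C7, N9 is the terminal atom, the formal charges are gone, and the neighbouring carbon keeps its 3-furyl or phenyl group.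

Electronic energy and the level B3LYP-D3(BJ)/def2-SVP hold for every barrier here; the energies in both media rest on the geometries optimised in the gas phase; a barrier means, for both members, the height above the reactant at its lowest located minimum; which barrier is the lower is said only for gaps over 1.0 kcal/mol.

In the gas phase the barrier is 41.2 kcal/mol for the 3-furyl member and 42.2 kcal/mol for the phenyl member; the gap, 1.0 kcal/mol, is too close to call.

The 3-furyl member comes to a barrier of 41.3 kcal/mol in a conductor-like polarizable continuum model of toluene, the phenyl member to one of 42.5 kcal/mol; the gap is 1.2 kcal/mol, and the lower barrier is the 3-furyl member's.

From the gas phase to the conductor-like model of toluene the 3-furyl member's barrier moves by +0.1 kcal/mol and the phenyl member's by +0.3 kcal/mol; the phenyl member's barrier less the 3-furyl member's makes a gap of +1.0 kcal/mol before the change and of +1.2 kcal/mol after, a move of 0.2 kcal/mol.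

For the 134 pairs counted in this class, which 132 reactions make up, the same change of medium moves a barrier by 0.3 kcal/mol in the median and a pair's gap by 0.1 kcal/mol, sizes without sign; eight of ten gaps move by 0.2 kcal/mol or less; where the gap is called in the gas phase, in 17 pairs, the order holds in the conductor-like model of toluene in 11, turns in none and is too close to call in 6; the count holds this pair too.

Turning to a further pair of the class, the gap in the conductor-like model of toluene is usually found within 0.2 kcal/mol of the gap in the gas phase; against a gap's 0.1 kcal/mol, a barrier's own median move is 0.3 kcal/mol: twice as much or more; none of these numbers says how accurate the continuum model is.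

Worked on this pair: a move of 0.2 kcal/mol, within the 0.2 kcal/mol that eight of ten keep; in the gas phase the two are too close to call; in the conductor-like model of toluene the 3-furyl member has the lower barrier.

How often such an estimate holds was counted on some computed cases of the class; for further cases it may hold less often.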